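Student: What happens to each bond when this selenium compound meets the peracid?

Tutor: Start with the two molecules as drawn. The selenium compound is `C[Se:8]COC(C)=O`. Its selenium atom, Se8, carries a methyl group on one side and a methylene group on the other, and that methylene group is bonded to the oxygen of an acetate ester. The peracid is `[O:6]=[C:1]([O:2][OH:7])C1CC1`. It carries a three-membered carbon ring. That ring is bonded to the carbon C1. C1 holds the double-bonded oxygen O6 and the single-bonded oxygen O2, O2 is bonded to O7, and O7 carries the hydrogen H7. The whole reaction, with labels on the reacting atoms, is `CC(=O)OC[Se:8]C.C1CC1[C:1](=[O:6])[O:2][OH:7]>>CC(=O)OC[Se@:8](C)=[O:7].C1CC1[C:1]([OH:6])=[O:2]`. The step drawn here, read from left to right, is an oxidation of a selenide to the selenoxide by a peracid.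

Now compare the two sides of the arrow. Se8 picks up O7, so Se8-O7 forms. O7 parts from O2, so O7-O2 breaks. H7 moves over to O6: O7-H7 breaks and H7-O6 forms. That makes two bonds forming and two breaking. In the drawing, O2-C1 rises to a double bond and C1-O6 drops to a single bond. On the right of the arrow stand the selenoxide `CC(=O)OC[Se@](C)=O` and the carboxylic acid `O=C(O)C1CC1`.

Now to the calculation of this path. The setting, unless another is named: electronic energy, B3LYP-D3(BJ)/def2-SVP, the gas phase, with a barrier measured from the complex of the two partners. The bond orders are of Wiberg's kind, in the IAO basis.

Where does the transition state lie? The transition state comes at 29% of the stretch of the path in which the bonds change. Look at Se8, O7 and O2 there: 29% into the stretch of the path in which the bonds change, the electronic energy at B3LYP-D3(BJ)/def2-SVP in the gas phase stands at 9.3 kcal/mol above the complex of the two partners; Se8-O7 is 2.31 Å long (bond order 0.39), H7-O6 is 1.78 Å long (0.10), O7-H7 is 0.99 Å long (0.76), O7-O2 is 1.77 Å long (0.56). How high is the barrier? The calculation arrives at a barrier that comes to 9.3 kcal/mol above the complex of the two partners, in electronic energy at B3LYP-D3(BJ)/def2-SVP in the gas phase. Beside it stands a barrier that comes to 18.3 kcal/mol above the complex of the two partners, in electronic energy at ωB97M-V/def2-TZVP//B3LYP-D3(BJ)/def2-SVP in the gas phase. And how far have the four bonds come at that saddle point? The four forming and breaking bonds have made 21% of their change in bond order at the transition state, on average: by that measure (under 40% early, over 60% late) it is early; where it lies on the way, in per cent of the stretch, is another measure. The path has a single stage.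

Do the bonds change together or one after the other? Along the path Se8-O7 changes before O7-H7, and along the path H7-O6 lags behind O7-O2. Along the path H7-O6 and O7-H7 change together. Where on the stretch does each bond reach the middle of its change? O7-O2 has made half of its change by 36% of the stretch of the path in which the bonds change, Se8-O7 has made half of its change by 44% of that stretch, and H7-O6 has made half of its change by 92% of that stretch.

Now look at H7 and O6: 99% into the stretch of the path in which the bonds change, the electronic energy at B3LYP-D3(BJ)/def2-SVP in the gas phase stands at 13.5 kcal/mol below the complex of the two partners; Se8-O7 is 1.74 Å long (bond order 1.07), H7-O6 is 1.11 Å long (0.59), O7-H7 is 1.45 Å long (0.26), O7-O2 is 2.40 Å long (0.02). The path goes on beyond the point at 99% of that stretch: the energy there is still 26.7 kcal/mol above the minimum at the product end of the path. The step as a whole has a -40.2 kcal/mol reaction energy between the minima at the two ends of the path, in electronic energy at B3LYP-D3(BJ)/def2-SVP in the gas phase.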